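Question: for the step `CS[C:1]1=[CH:10][C@@:5]2(C(F)(F)F)[CH:4]=[CH:9][C@@H:3]1[C:8](=O)[O:7]2>>O=[C:8]=[O:7].CS[c:1]1[cH:3][cH:9][cH:4][c:5](C(F)(F)F)[cH:10]1`, how high is the barrier, how long are the two breaking bonds at the transition state, and where on the path does that transition state stand?

The first thing the forecaster thought was that the lactone bridge would leave as carbon dioxide from the six-membered ring. The forecaster reasoned that the ring left behind would be a benzene ring and that the driving force would be very large.

The drawn structure supplies the details. The six-membered carbon ring runs through C1, C10, C5, C4, C9 and C3. C1 carries the methylthio group and is double-bonded to C10, while C4 and C9 share the second ring double bond. C5 carries the trifluoromethyl group and is bonded to O7. C3 carries a hydrogen and is bonded to C8. C8 is the carbonyl carbon and is joined to O7, so C8 and O7 form a two-atom bridge between C3 and C5. Two bonds break, C3-C8 and C5-O7. C8 and O7 leave with the carbonyl oxygen as carbon dioxide, and the methylthio and trifluoromethyl groups end up meta to each other on the new arene.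

The step drawn here, read from left to right, is a retro-Diels-Alder loss of carbon dioxide from the bicyclic adduct of a 2-pyrone and an alkyne.

The forecaster reasoned that C5 would begin to gain allylic stabilisation from C4 and C10. It concluded that C5-O7 should be the weaker of the two bridge bonds. The forecaster judged that the link from the saturated bridgehead C3 to the carbonyl carbon C8 would be the stronger one. The forecaster expected both bonds to be clearly lengthened at the transition state, with each of them still partly intact. The forecaster argued that the forming arene would stabilise the transition state strongly, which would keep the barrier within easy reach. The forecaster concluded that so large a release of energy should place the transition state early.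

Now to the calculation, and to the carbon-carbon bond of the bridge. The optimised geometry has C3-C8 at 1.55 Å at the reactant end of the path, and the computed path then has C3-C8 at 1.72 Å at the transition state. The forecast of 2.20 Å for C3-C8 was 0.48 Å too long.

The carbon-oxygen bond of the bridge comes next. The optimised geometry has C5-O7 at 1.46 Å at the reactant end of the path, and the computed path then has C5-O7 at 1.94 Å at the transition state. The forecast of 2.05 Å for C5-O7 was 0.11 Å too long, which counts as a hit.

How far have the bonds changed at this point? The charges are IAO charges and the bond orders are of Wiberg's kind, in the IAO basis, at B3LYP-D3(BJ)/def2-SVP. The bond order of C5-O7 at the transition state, 0.42, is smaller than that of C3-C8, 0.68. Around the six-membered ring, the calculation shows a bond order of 1.74 for C9-C4 at the transition state, a bond order of 1.57 for C1-C10 and a bond order of 1.20 for C5-C10. The remaining ring bonds appear as a bond order of 1.13 for C4-C5, a bond order of 1.09 for C3-C9 and a bond order of 1.07 for C3-C1. Inside the departing unit there is a bond order of 1.38 for O7-C8.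

The two bridge bonds can also be placed on the way from reactant to product. C3-C8 has covered 25% of the way to its product bond order, and C5-O7 has covered 52% of the way to its product bond order. The two breaking bonds have made 39% of their change in bond order on average. The path has a single stage, and along the path C3-C8 lags behind C5-O7. The blind forecast that the transition state would be early holds: this is an early transition state.

That leaves the energies. Barriers are counted from the minimum at the reactant end of the path; unless something else is named they are given in electronic energy, in the gas phase, at ωB97M-V/def2-TZVP//B3LYP-D3(BJ)/def2-SVP. For the step as a whole, the calculation arrives at a reaction energy in electronic energy between the minima at the two ends of the path at ωB97M-V/def2-TZVP//B3LYP-D3(BJ)/def2-SVP in the gas phase that comes to -46.5 kcal/mol.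

How does the barrier respond to a continuum around the molecule? Going from the gas phase to a conductor-like polarizable continuum model of acetonitrile at B3LYP-D3(BJ)/def2-SVP, in electronic energy, lowers the barrier, counted from the minimum at the reactant end of the path, by 1.9 kcal/mol. Going from the gas phase to a conductor-like polarizable continuum model of toluene at B3LYP-D3(BJ)/def2-SVP, in electronic energy, moves the barrier, counted from the minimum at the reactant end of the path, by 1.0 kcal/mol, which counts as about the same.

As for the height of the climb itself, on the geometries optimised at B3LYP-D3(BJ)/def2-SVP, the saddle point's and those of the minima on both sides, the barrier in electronic energy above the minimum at the reactant end of the path in the gas phase comes to 14.4 kcal/mol at B3LYP-D3(BJ)/def2-SVP, 20.4 kcal/mol at M06-2X/6-311+G(d,p), 21.6 kcal/mol at M06-2X/6-31G(d), 17.0 kcal/mol at PBE0-D3(BJ)/def2-TZVP and 20.2 kcal/mol at ωB97M-V/def2-TZVP. The blind forecast of 25.0 kcal/mol for the barrier in electronic energy above the minimum at the reactant end of the path at ωB97M-V/def2-TZVP//B3LYP-D3(BJ)/def2-SVP in the gas phase was 4.8 kcal/mol too high.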